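The question: which bonds change, in what sequence, and how high is the barrier in the step `C[Se:6]c1ncco1.FC(F)(F)[C:7](=[O:4])[O:3][OH:8]>>C[Se@@:6](c1ncco1)=[O:8].FC(F)(F)[C:7]([OH:4])=[O:3]`?

Se6 carries a methyl group and a ring carbon that stands between the ring nitrogen and the ring oxygen. O8 is the terminal oxygen of the peroxy chain: it bears H8 and is joined to O3. O3 sits on C7, the carbonyl carbon that holds O4 and a trifluoromethyl group. Partner A is `C[Se:6]c1ncco1`, which bears Se6, and partner B is `[O:4]=[C:7]([O:3][OH:8])C(F)(F)F`, which bears H8, O3, O4, C7 and O8. The step drawn here, read from left to right, is an oxidation of a selenide to the selenoxide by a peracid.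

Reading the two sides of the drawing, Se6-O8 and H8-O4 form, while O8-H8 and O8-O3 break. H8 thus passes from O8 to O4. In the acid that results, C7-O4 drops to a single bond and O3-C7 rises to a double bond. Three questions are open. Which partner gives electrons? How far has each bond come at the transition state? Do the bonds change in a sequence?

As a convention, by bond order is meant the Wiberg bond order in the IAO basis, by charge the IAO charge, at B3LYP-D3(BJ)/def2-SVP.

On the electrons, the gap from the HOMO of partner A to the LUMO of partner B at B3LYP-D3(BJ)/def2-SVP, 4.3 eV, is smaller than the gap from the HOMO of partner B to the LUMO of partner A at B3LYP-D3(BJ)/def2-SVP, 8.6 eV, and partner A has given up 0.37 e of charge at the transition state.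

The saddle point, with a single imaginary frequency of 262i cm-1, has Se6-O8 at 2.33 Å and H8-O4 at 1.81 Å and O8-H8 at 0.99 Å and O8-O3 at 1.75 Å at the transition state. The yardsticks for the two heavy-atom bonds are O8-O3 measuring 1.43 Å at the reactant end of the path and Se6-O8 measuring 1.67 Å at the product end of the path. In the motion across the saddle, O8-O3 makes up 50% of the stretching of the four forming and breaking bonds in the imaginary mode, and Se6-O8 makes up 49% of the stretching of the four forming and breaking bonds in the imaginary mode.

How far each bond has come is a matter of bond order. Se6-O8 has covered 31% of the way to its product bond order at the transition state, and O8-O3 has covered 40% of the way to its product bond order. For the two bonds to hydrogen, H8-O4 has covered 9% of the way to its product bond order, and O8-H8 has covered 3% of the way to its product bond order. On average the four forming and breaking bonds stand at 21% of their change in bond order, and this is an early transition state.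

Now the sequence. Along the path H8-O4 lags behind O8-O3, and along the path Se6-O8 changes before O8-H8. Along the path H8-O4 and O8-H8 change together. The path runs in one stage.

What remains is the energy of the step. The level is PBE0-D3(BJ)/def2-TZVP//B3LYP-D3(BJ)/def2-SVP in the gas phase, the energies are given in free energy (harmonic, 1 M) and a barrier is counted from the complex of the two partners, unless something else is named. The climb comes out as an 8.0 kcal/mol barrier above the complex of the two partners, in free energy (harmonic, 1 M) at PBE0-D3(BJ)/def2-TZVP//B3LYP-D3(BJ)/def2-SVP in the gas phase. The step closes with a -40.6 kcal/mol reaction energy between the minima at the two ends of the path, in free energy (harmonic, 1 M) at PBE0-D3(BJ)/def2-TZVP//B3LYP-D3(BJ)/def2-SVP in the gas phase.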